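Student: How close can one come to the transition state of this decarbonylation by looking at the structures alone?

Let us begin with what the forecaster could see, and what not. It saw the drawn reaction, `OOCO[CH2:3][CH:1]=[O:2]>>[O+:2]#[C-:1].OOCO[CH3:3]`, the list of bonds that change, and the method that was to be used. It saw no energy, no length and no bond order. The reactant `[O:2]=[CH:1][CH2:3]OCOO` is an aldehyde whose formyl carbon C1 carries H1 and the oxygen O2 and is joined to the methylene carbon C3. C3 in turn is bonded to an ether oxygen, and further out the chain ends in a hydroperoxide group. On the product side stand carbon monoxide, `[C-:1]#[O+:2]`, and the methyl ether `[CH3:3]OCOO`. Reading the two sides against each other, C3-H1 forms, C1-H1 breaks and C3-C1 breaks. The reacting atoms C1, C3 and H1 make a ring of three atoms at the transition state.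

From this the forecaster reasoned toward a barrier. It thought that a hydrogen shift across three centres would be intrinsically costly. The formyl bond to hydrogen should have to stretch a long way, and the carbon-carbon bond should be largely broken. The forecaster argued that carbon monoxide would have only part of its eventual stabilisation at the saddle point. It expected some help from the ether oxygen next to C3, and it assumed that the peroxide end would be a spectator. Weighing cost against help, the forecaster expected a barrier somewhat below that of a plain aldehyde.

For the geometry, the forecaster pictured the hydrogen roughly midway between the two carbons, and it expected H1 to be slightly closer to its destination C3. The forecaster reasoned that the carbon-carbon bond would have to be nearly gone before C3 could take the hydrogen. With the heavy-atom bond mostly broken and the carbonyl shortened, it expected a late transition state.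

Now to the calculation, starting with the geometry of the triangle. The bond that is to form comes out as C3-H1 at 1.86 Å at the transition state, against C3-H1 at 1.10 Å at the product end of the path. On this distance, the blind forecast of 1.35 Å for C3-H1 at the transition state was 0.51 Å too short. The formyl bond to hydrogen starts as C1-H1 at 1.12 Å at the reactant end of the path, and the optimised saddle point has C1-H1 at 1.09 Å at the transition state. The forecast of 1.45 Å for C1-H1 was 0.36 Å too long. The third side of the triangle is the carbon-carbon bond: the path begins with C3-C1 at 1.52 Å at the reactant end of the path and reaches C3-C1 at 2.16 Å at the transition state. The motion across the saddle point belongs to a single imaginary frequency of 1592i cm-1, and of the stretching of the three forming and breaking bonds in the imaginary mode, C3-H1 makes up 94%.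

Next comes the height of the saddle point, and for that a convention is needed: what follows is electronic energy at M06-2X/def2-TZVP on geometries from B3LYP-D3(BJ)/def2-SVP in the gas phase wherever nothing else is named, with each barrier counted from the minimum at the reactant end of the path. The climb from the aldehyde is a barrier in electronic energy above the minimum at the reactant end of the path at M06-2X/def2-TZVP//B3LYP-D3(BJ)/def2-SVP in the gas phase that comes to 87.6 kcal/mol. As for that height, the blind forecast of 80.0 kcal/mol for the barrier in electronic energy above the minimum at the reactant end of the path at M06-2X/def2-TZVP//B3LYP-D3(BJ)/def2-SVP in the gas phase was 7.6 kcal/mol too low. The two ends of the path are separated by a -0.3 kcal/mol reaction energy in electronic energy between the minima at the two ends of the path at M06-2X/def2-TZVP//B3LYP-D3(BJ)/def2-SVP in the gas phase.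

What remains is the question of how far the bonds have come when the top is reached. A word on the quantities: charges are IAO charges and bond orders are Wiberg bond orders in the IAO basis, at B3LYP-D3(BJ)/def2-SVP. For the hydrogen's two bonds, C3-H1 stands at 5% of its change in bond order at the transition state, and C1-H1 stands at 5% of its change in bond order. For the carbon-carbon bond, C3-C1 stands at 37% of its change in bond order. By this measure, the bond is less broken than the forecaster expected. Over the whole triangle, on average the three forming and breaking bonds stand at 16% of their change in bond order. Concerning the position of the saddle point along the path, the blind forecast that the transition state would be late does not hold: this is an early transition state.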